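`Cl[C:9]1=[CH:8]CC[CH:5]=[CH:6]1.NC(=O)[CH:7]=[CH2:1]`

Two bonds have to be made in this step, C8-C1 and C5-C7, and none is broken outright. The partners are the chlorinated cyclic diene `ClC1=CCCC=C1` and the primary amide `C=CC(N)=O`; with labels on the reacting atoms the change is `Cl[C:9]1=[CH:8]CC[CH:5]=[CH:6]1.NC(=O)[CH:7]=[CH2:1]>>NC(=O)[C@@H:7]1[C@@H:5]2CC[C@@H:8]([C:9](Cl)=[CH:6]2)[CH2:1]1`. In the diene, C8 and C5 are the outer carbons of the conjugated unit, C9 carries the chlorine, and C6 stands between C9 and C5. In the amide, C1 is the methylene end and C7 bears the carboxamide group. As C8-C1 forms and C5-C7 forms, C8-C9 drops to a single bond, C6-C5 drops to a single bond and C1-C7 drops to a single bond, while C9-C6 rises to a double bond. The product `NC(=O)[C@H]1C[C@H]2CC[C@@H]1C=C2Cl` is bicyclic, with the chlorine on the remaining double bond. At the saddle point the reacting atoms form a ring of six atoms; the approach is exo and the diene unit is s-cis.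

The saddle point and the minima on both sides were optimised at B3LYP-D3(BJ)/def2-SVP in the gas phase, and every further level is a single point on those structures. What does a barrier quoted for this step amount to, and how does the number depend on the level that is named with it? A convention is needed here: unless something else is named, an energy here is an electronic energy at B3LYP-D3(BJ)/def2-SVP in the gas phase, and a barrier is counted from the separated molecules. At the level of the optimisation itself, the computed climb is a barrier of 9.1 kcal/mol in electronic energy above the separated molecules at B3LYP-D3(BJ)/def2-SVP in the gas phase, and the accompanying change across the step is a -39.1 kcal/mol reaction energy in electronic energy between the separate, relaxed molecules of the two sides at B3LYP-D3(BJ)/def2-SVP in the gas phase.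

Keeping the name of that method and exchanging the basis set, the single points yield a barrier of 9.0 kcal/mol in electronic energy above the separated molecules at B3LYP-D3(BJ)/6-31G(d)//B3LYP-D3(BJ)/def2-SVP in the gas phase. In terms of the shift, going from B3LYP-D3(BJ)/def2-SVP to B3LYP-D3(BJ)/6-31G(d)//B3LYP-D3(BJ)/def2-SVP, in electronic energy in the gas phase, moves the barrier, counted from the separated molecules, by 0.1 kcal/mol, which counts as about the same. The step as a whole comes out with a -38.8 kcal/mol reaction energy in electronic energy between the separate, relaxed molecules of the two sides at B3LYP-D3(BJ)/6-31G(d)//B3LYP-D3(BJ)/def2-SVP in the gas phase.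

Next in the series is the level whose name lacks the added correction term, for which the calculation finds a barrier of 20.2 kcal/mol in electronic energy above the separated molecules at B3LYP/6-31G(d)//B3LYP-D3(BJ)/def2-SVP in the gas phase. Here going from B3LYP-D3(BJ)/def2-SVP to B3LYP/6-31G(d)//B3LYP-D3(BJ)/def2-SVP, in electronic energy in the gas phase, raises the barrier, counted from the separated molecules, by 11.1 kcal/mol. The two sides of the step are separated by a -29.0 kcal/mol reaction energy in electronic energy between the separate, relaxed molecules of the two sides at B3LYP/6-31G(d)//B3LYP-D3(BJ)/def2-SVP in the gas phase.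

The remaining level differs in both parts of its name, and it returns a barrier of 13.7 kcal/mol in electronic energy above the separated molecules at M06-2X/6-311+G(d,p)//B3LYP-D3(BJ)/def2-SVP in the gas phase along with a -39.9 kcal/mol reaction energy in electronic energy between the separate, relaxed molecules of the two sides at M06-2X/6-311+G(d,p)//B3LYP-D3(BJ)/def2-SVP in the gas phase. Against the level of the optimisation, going from B3LYP-D3(BJ)/def2-SVP to M06-2X/6-311+G(d,p)//B3LYP-D3(BJ)/def2-SVP, in electronic energy in the gas phase, raises the barrier, counted from the separated molecules, by 4.6 kcal/mol.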